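`C[C:6]1=[C:4](O)[C:2](=[O:8])[NH:3]C1`

I start with the ring in which the bonds change. At the saddle point the reacting atoms form a ring of four atoms: N3, C2, C4 and C6. I find them in the reactant `C[C:6]1=[C:4](O)[C:2](=[O:8])[NH:3]C1`. There N3 is bonded to the carbonyl carbon C2. C2 bears O8 and is bonded to C4. C4 bears the hydroxyl group and is double-bonded to C6. C6 bears the methyl group and is bonded to a methylene carbon, which leads back to N3. That is a five-membered ring.

Now the product, `C[C:6]1([C:4](O)=[C:2]=[O:8])C[NH:3]1`. N3-C2 breaks. N3-C6 forms. C4-C6 drops to a single bond. C2-C4 rises to a double bond. So N3 leaves C2 and ends on C6. N3, C6 and the methylene carbon now make a three-membered ring. C2 is left with two double bonds, one to C4 and one to O8. I commit to that reading of the step.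

The saddle point and the minima on both sides of it were optimised at B3LYP-D3(BJ)/def2-SVP. The two other levels are single points on those structures. I have three questions. How high is the barrier at the level of the geometries? What does each of the other two levels make of it? By how much does the number move from one level to another?

I need a convention for the energies: unless something else is named, an energy here is an electronic energy at B3LYP-D3(BJ)/def2-SVP in the gas phase, and a barrier is counted from the minimum at the reactant end of the path.

Barriers come next. I take all three levels in one go: keeping the structures of the saddle point and of the minima on both sides as B3LYP-D3(BJ)/def2-SVP gave them, the barrier in electronic energy above the minimum at the reactant end of the path in the gas phase is 93.8 kcal/mol at B3LYP-D3(BJ)/def2-SVP, 93.2 kcal/mol at M06-2X/def2-TZVP and 92.7 kcal/mol at ωB97M-V/def2-TZVP.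

Next the reaction energies, level by level. At the geometry's own level the calculation gives a reaction energy of 69.1 kcal/mol in electronic energy between the minima at the two ends of the path at B3LYP-D3(BJ)/def2-SVP in the gas phase. The second level gives a reaction energy of 62.9 kcal/mol in electronic energy between the minima at the two ends of the path at M06-2X/def2-TZVP//B3LYP-D3(BJ)/def2-SVP in the gas phase. The third gives a reaction energy of 64.9 kcal/mol in electronic energy between the minima at the two ends of the path at ωB97M-V/def2-TZVP//B3LYP-D3(BJ)/def2-SVP in the gas phase.

Now the shifts of the barrier, in the same order of levels. By the calculation, going from B3LYP-D3(BJ)/def2-SVP to M06-2X/def2-TZVP//B3LYP-D3(BJ)/def2-SVP, in electronic energy in the gas phase, moves the barrier, counted from the minimum at the reactant end of the path, by 0.6 kcal/mol, which counts as about the same. And then, going from B3LYP-D3(BJ)/def2-SVP to ωB97M-V/def2-TZVP//B3LYP-D3(BJ)/def2-SVP, in electronic energy in the gas phase, lowers the barrier, counted from the minimum at the reactant end of the path, by 1.2 kcal/mol.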